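I take the step as drawn: `O=[N+]([O-])/[CH:2]=[CH:9]/[CH:7]=[CH2:6].c1cc(C[CH:4]=[O:3])ccn1>>O=[N+]([O-])[C@H:2]1[CH:9]=[CH:7][CH2:6][C@H:4](Cc2ccncc2)[O:3]1`. C2 carries the nitro group. C9 and C7 link it to C6, a methylene end. C4 is the aldehyde carbon, O3 is its oxygen, and a methylene group joins C4 to a pyridine ring. Two bonds must form: C6-C4 and C2-O3. C9-C2 drops to a single bond, C6-C7 drops to a single bond, C4-O3 drops to a single bond, and C7-C9 rises to a double bond. The product ring holds six atoms: C2, C9, C7, C6, C4 and O3. As drawn, from left to right, this step is a hetero-Diels-Alder reaction of a diene with a heterodienophile. The transition state is exo, and its reacting atoms form a ring of six atoms.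

I have one saddle point and several ways to quote it. How high is it? Which number do I call the barrier? How far does that number move when I change the kind of energy? I fix my terms now. Here the level is ωB97M-V/def2-TZVP//B3LYP-D3(BJ)/def2-SVP in the gas phase, energies are told in electronic energy and a barrier is measured from the separated molecules, save where something else is named.

I start from the bare electronic energy. The saddle point carries a 26.1 kcal/mol barrier above the separated molecules, in electronic energy at ωB97M-V/def2-TZVP//B3LYP-D3(BJ)/def2-SVP in the gas phase. I bring in the zero-point term. That gives a 28.4 kcal/mol barrier above the separated molecules, in electronic energy with zero-point energy at ωB97M-V/def2-TZVP//B3LYP-D3(BJ)/def2-SVP in the gas phase. Next I write down a 27.3 kcal/mol barrier above the separated molecules, in enthalpy at ωB97M-V/def2-TZVP//B3LYP-D3(BJ)/def2-SVP in the gas phase. Now I go to free energy. The calculation arrives at a 42.6 kcal/mol barrier above the separated molecules, in free energy (harmonic, 1 atm) at ωB97M-V/def2-TZVP//B3LYP-D3(BJ)/def2-SVP in the gas phase. I keep the standard state and change the treatment of the low modes. That brings a 43.4 kcal/mol barrier above the separated molecules, in free energy (low modes after Grimme, 1 atm) at ωB97M-V/def2-TZVP//B3LYP-D3(BJ)/def2-SVP in the gas phase.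

The standard state is the last thing to change. The standard state of a free energy for dissolved molecules is the fixed reference concentration at which each molecule is counted. I switch to it and go back to the harmonic modes. Now I read a 40.8 kcal/mol barrier above the separated molecules, in free energy (harmonic, 1 M) at ωB97M-V/def2-TZVP//B3LYP-D3(BJ)/def2-SVP in the gas phase. I change the low modes once more and have a 41.5 kcal/mol barrier above the separated molecules, in free energy (low modes after Grimme, 1 M) at ωB97M-V/def2-TZVP//B3LYP-D3(BJ)/def2-SVP in the gas phase.

I turn to where the step leads. The step ends with a reaction energy of -21.3 kcal/mol between the minima at the two ends of the path, in electronic energy at B3LYP-D3(BJ)/def2-SVP in the gas phase. It also carries a reaction energy of -24.8 kcal/mol between the minima at the two ends of the path, in electronic energy at ωB97M-V/def2-TZVP//B3LYP-D3(BJ)/def2-SVP in the gas phase.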